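`C[C:4](C)=[CH:6]/[C:7](N)=[CH:2]\N`

One bond has to be made: C4-C2 forms. Around it the drawn double bonds change places. C7-C2 drops to a single bond, C4-C6 drops to a single bond, and C7-C6 rises to a double bond.

What does that mean for the skeleton? The reactant `C[C:4](C)=[CH:6]/[C:7](N)=[CH:2]\N` is an open chain in which C4 carries two methyl groups, C6 carries one hydrogen, and C7 and C2 each carry an amino group. C4 and C2 are the two ends of the four-carbon chain, so joining them closes a ring. The product is `C[C:4]1(C)[CH:6]=[C:7](N)[C@@H:2]1N`, with C2 now a stereocentre bonded to C4, C7, its nitrogen and its hydrogen.

What does the saddle point look like? There the reacting atoms C4, C6, C7 and C2 form a ring of four atoms. The saddle point and the minima on both sides were optimised at B3LYP-D3(BJ)/def2-SVP; every other level named below is a single point on those geometries.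

Two things are open. How high is the climb to this saddle point? And how much does that number move when the level changes while the structures stay as they are?

An energy needs its convention before it means anything: what follows is electronic energy at B3LYP-D3(BJ)/def2-SVP in the gas phase wherever nothing else is named, with each barrier counted from the minimum at the reactant end of the path.

How high is the barrier, then, level by level? The calculation gives the answer for all four: with the saddle point and the minima on both sides kept as optimised at B3LYP-D3(BJ)/def2-SVP, the barrier in electronic energy above the minimum at the reactant end of the path in the gas phase comes to 45.9 kcal/mol at B3LYP-D3(BJ)/def2-SVP, 46.7 kcal/mol at B3LYP/def2-SVP, 50.6 kcal/mol at M06-2X/def2-TZVP and 49.0 kcal/mol at ωB97M-V/def2-TZVP.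

Where does the ring end up against the open chain? At the geometry's own level the calculation gives a reaction energy of 6.9 kcal/mol in electronic energy between the minima at the two ends of the path at B3LYP-D3(BJ)/def2-SVP in the gas phase. The second value it gives is a reaction energy of 7.1 kcal/mol in electronic energy between the minima at the two ends of the path at B3LYP/def2-SVP//B3LYP-D3(BJ)/def2-SVP in the gas phase. Next comes a reaction energy of 6.2 kcal/mol in electronic energy between the minima at the two ends of the path at M06-2X/def2-TZVP//B3LYP-D3(BJ)/def2-SVP in the gas phase. The fourth value is a reaction energy of 3.8 kcal/mol in electronic energy between the minima at the two ends of the path at ωB97M-V/def2-TZVP//B3LYP-D3(BJ)/def2-SVP in the gas phase.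

How does each barrier stand against that of the geometry's own level? According to the calculation, in electronic energy in the gas phase, the change from B3LYP-D3(BJ)/def2-SVP to B3LYP/def2-SVP//B3LYP-D3(BJ)/def2-SVP moves the barrier, counted from the minimum at the reactant end of the path, by 0.8 kcal/mol, which counts as about the same. For the next level, in electronic energy in the gas phase, the change from B3LYP-D3(BJ)/def2-SVP to M06-2X/def2-TZVP//B3LYP-D3(BJ)/def2-SVP raises the barrier, counted from the minimum at the reactant end of the path, by 4.7 kcal/mol. For the remaining one, in electronic energy in the gas phase, the change from B3LYP-D3(BJ)/def2-SVP to ωB97M-V/def2-TZVP//B3LYP-D3(BJ)/def2-SVP raises the barrier, counted from the minimum at the reactant end of the path, by 3.1 kcal/mol.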